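Given `[CH:5]#[N+:4][CH2-:9].C[C:6](C=O)=[CH2:8]>>C[C@@:6]1(C=O)[CH:5]=[N:4][CH2:9][CH2:8]1`, which bonds change in this step, and how high is the barrier?

Two bonds have to be made, C5-C6 and C9-C8, and no bond breaks. Let us read the drawing atom by atom, and you will see where those two bonds come from. In the left partner, C5 carries one hydrogen and is triple-bonded to N4. N4 is singly bonded to C9, a methylene carbon. N4 bears a formal positive charge and C9 a formal negative one. The open ends of this three-atom chain are C5 and C9.

In the right partner, C6 carries a methyl group and a formyl group and is double-bonded to C8, a methylene end. Now pair the ends as the product shows them: C5 joins C6, the carbon with the two groups, and C9 joins C8, the methylene end. C6-C8 drops to a single bond. The product has a double bond where the left partner had a triple bond, and N4-C9 is drawn single on both sides. The formal charges on N4 and C9 are gone from the product.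

Now follow the atoms round the product: C6, C5, N4, C9, C8, and back to C6. That is a five-membered ring, closed by the two new bonds. C9 and C8 are neighbouring methylene carbons in it, and C5 keeps its hydrogen beside N4. C6 ends up with four carbon neighbours, the methyl carbon, the formyl carbon, C5 and C8, and it is drawn as a stereocentre. The formyl group itself stays as drawn. Both new bonds belong to the same step, and in its transition state the formyl group is s-trans to the reacting C6-C8 double bond.

Energies are electronic, at B3LYP-D3(BJ)/def2-SVP; the barrier is counted from the complex of the two partners; each number in a solvent rests on single points at the gas-phase geometries and is set against the gas phase; 0.5 kcal/mol or less counts as about the same. For this step the calculation gives a barrier of 5.3 kcal/mol in the gas phase. For acetonitrile, the conductor-like model lowers the barrier by 0.5 kcal/mol; SMD lowers it by 0.4 kcal/mol: both count as about the same as in the gas phase. For toluene, the conductor-like model lowers the barrier by 0.3 kcal/mol; SMD lowers it by 0.2 kcal/mol: both count as about the same as in the gas phase. Acetonitrile and toluene leave the barrier about where the other does, 0.2 kcal/mol apart, both in the conductor-like model. Charges are IAO charges. The labelled atoms are N4, C5 and C9 of the left partner and C6 and C8 of the right partner; at them, C5-C6 and C9-C8 form and C6-C8 drops to a single bond. Signs aside, the labelled atoms bear 0.12 e less charge at the transition state than at the reactant end of the path. Take 100 steps computed alike whose labelled atoms bear over 0.10 e less charge, signs aside, at the transition state: acetonitrile in the conductor-like model lowers the barrier in 31 of them, leaves it about the same in 35 and raises it in 34; this step is among the 35 with about the same barrier; in SMD acetonitrile leaves this step's barrier about the same.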